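Two bonds have to be made in `O=c1o[cH:3][cH:6][cH:5][cH:2]1.C[C:1](C(F)(F)F)=[CH2:9]>>C[C@@:1]1(C(F)(F)F)[C@H:2]2C(=O)O[C@H:3]([CH:6]=[CH:5]2)[CH2:9]1`: C2-C1 and C3-C9. C2 and C3 are the ring carbons at the two ends of the four-carbon run of `O=c1[cH:2][cH:5][cH:6][cH:3]o1`: C2 stands next to the carbonyl carbon, C3 next to the ring oxygen. C1 bears the methyl and trifluoromethyl groups, and C9 is the methylene end of `C=C(C)C(F)(F)F`.

What happens to the other bonds as drawn? C1-C9 drops to a single bond. C2-C5 and C6-C3 each drop to a single bond, and C5-C6 rises to a double bond. The carbonyl carbon and the ring oxygen stay in place and bridge C2 and C3 in the product, whose new carbon ring has six members: C1, C2, C5, C6, C3 and C9.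

As drawn, from left to right, this step is a Diels-Alder reaction of a 2-pyrone with an alkene.

Where do the structures come from? The saddle point and the minima on both sides were optimised at B3LYP-D3(BJ)/def2-SVP. Every other level here is a single point on those structures: M06-2X/6-31G(d), and then ωB97X-D/6-311+G(d,p).

How high does this saddle point stand above the two separated molecules, and how far does that number differ from level to level? Unless something else is named, an energy here is an electronic energy at B3LYP-D3(BJ)/def2-SVP in the gas phase and a barrier is counted from the separated molecules.

What does a change of level do to the barrier? For the first single point, in electronic energy in the gas phase, the change from B3LYP-D3(BJ)/def2-SVP to M06-2X/6-31G(d)//B3LYP-D3(BJ)/def2-SVP moves the barrier, counted from the separated molecules, by 0.2 kcal/mol: the two values count as about the same. For the second single point, in electronic energy in the gas phase, the change from B3LYP-D3(BJ)/def2-SVP to ωB97X-D/6-311+G(d,p)//B3LYP-D3(BJ)/def2-SVP raises the barrier, counted from the separated molecules, by 5.6 kcal/mol.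

And the barriers themselves? Level after level on the same structures (the saddle point and the minima on both sides, from B3LYP-D3(BJ)/def2-SVP), the barrier in electronic energy above the separated molecules in the gas phase reads 15.7 kcal/mol at B3LYP-D3(BJ)/def2-SVP, 15.5 kcal/mol at M06-2X/6-31G(d) and 21.3 kcal/mol at ωB97X-D/6-311+G(d,p).

How far apart do the two sides of the step lie? The calculation finds a -26.0 kcal/mol reaction energy in electronic energy between the separate, relaxed molecules of the two sides at B3LYP-D3(BJ)/def2-SVP in the gas phase. Next comes a -34.0 kcal/mol reaction energy in electronic energy between the separate, relaxed molecules of the two sides at M06-2X/6-31G(d)//B3LYP-D3(BJ)/def2-SVP in the gas phase. The second single point brings a -29.3 kcal/mol reaction energy in electronic energy between the separate, relaxed molecules of the two sides at ωB97X-D/6-311+G(d,p)//B3LYP-D3(BJ)/def2-SVP in the gas phase.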